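Take the step as drawn and read off what sits at the reacting atoms: `[CH2:9]=[N+:1]=[N-:7].C/[CH:6]=[N:2]/c1ccc([N+](=O)[O-])cc1>>C[C@H:6]1[CH2:9][N:1]=[N:7][N:2]1c1ccc([N+](=O)[O-])cc1`. What do you see on the left? The partner `[CH2:9]=[N+:1]=[N-:7]` carries two hydrogens on its carbon, C9, and nothing else beyond the nitrogen chain: C9 is bonded to N1, and N1 to the terminal nitrogen, N7. And the other partner? In `C/[CH:6]=[N:2]/c1ccc([N+](=O)[O-])cc1` the carbon C6 bears a methyl group and one hydrogen, and the nitrogen N2 bears a phenyl ring with a nitro group para to N2. The step drawn here, read from left to right, is a 1,3-dipolar cycloaddition of a diazo compound to an imine.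

Which atoms meet? The methylene end of the diazo compound goes to the imine carbon, and the terminal nitrogen goes to the imine nitrogen. C9-C6 forms, and N7-N2 forms, so two new bonds join the partners at both ends. What happens to the bonds already there? C9-N1 drops to a single bond, and C6-N2 drops to a single bond. N1-N7 is drawn as a double bond on both sides of the arrow. Does any atom leave? None does: every atom of both partners is still there on the right.

What about the formal charges? On the left, N1 is drawn with a positive charge and N7 with a negative one. What is new in `C[C@H:6]1[CH2:9][N:1]=[N:7][N:2]1c1ccc([N+](=O)[O-])cc1`? It holds a ring of five atoms, with neither formal charge left on N1 or N7. C6 now has four different neighbours: the methyl group, its hydrogen, C9 and N2. N2 bears the nitrophenyl ring, C6 and N7.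

Counted from the separated molecules: electronic energies, gas phase, geometries from B3LYP-D3(BJ)/def2-SVP throughout. Between M06-2X/def2-TZVP and ωB97M-V/def2-TZVP this step's barrier moves by -0.6 kcal/mol: from 16.7 kcal/mol to 16.1 kcal/mol. Its class, 46 steps computed alike, has a median of -1.7 kcal/mol for that change, with eight of ten from -2.4 kcal/mol to -0.9 kcal/mol: this step lies over the upper end of that span. Add the class's median to a barrier at M06-2X/def2-TZVP: in eight of ten or more of these steps the sum lay within 0.8 kcal/mol of the barrier at ωB97M-V/def2-TZVP; on a next step of the class allow for as much. For this step the sum did not come within the allowance: 15.0 kcal/mol, 1.1 kcal/mol from its barrier at ωB97M-V/def2-TZVP; without the median added the miss is 0.6 kcal/mol; this step is itself among the 46 steps counted.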